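How high is the barrier to turning one ring against another about a biaryl axis? Turn to the drawings before you reach for any figure. Take `c1c[c:10]([c:6]([cH:4]c1)-[c:9]1[cH:8]ccc[c:5]1[Cl:1])S(N1C[C@H](CCC1)C(=O)O)(=O)=[O:7]`, molecule A, and `n1c(-c2ccccc2)[cH:12][c:11](-[c:15]2[c:14](Cl)ccc[cH:17]2)[c:13]([C:18]#N)c1N`, molecule B. A neural network potential named OrbMol v2 gave coordinates and energies. What is alike in the pair? Read the labels: C6-C9 joins a benzene ring to a chlorophenyl ring in molecule A, and C11-C15 joins a pyridine ring to a chlorophenyl ring in molecule B. In each the step is a rotation about the bond linking two aromatic rings, through the plane. What differs at the moving part? Look at the partner of the chlorophenyl ring in each drawing. Of the four atoms beside the axis of molecule A, C10 bears a sulfonyl group, C4 bears a hydrogen, C5 bears a chlorine and C8 bears a hydrogen. Around C11-C15 of molecule B, C12 bears a hydrogen, C13 bears a cyano group, C17 bears a hydrogen and C14 bears a chlorine. The molecules differ in more than the groups beside the axis. In molecule A the sulfonyl group leads on to the nitrogen of a piperidine ring with a carboxylic acid on it, while in molecule B the pyridine ring also holds an amino group and a phenyl ring.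

Begin with molecule A, and keep its labels in view: O7 is a sulfonyl oxygen, H8 sits on C8, H4 sits on C4, and Cl1 is the chlorine on C5. At the transition state C10 of molecule A faces C8 and C4 faces C5. At the saddle point the twist of one ring against the other of molecule A comes to 7°; it is about 70° in the form it leaves and about 85° in the form it reaches. At the transition state the torsion angle C10-C6-C9-C5 of molecule A comes to 170°. Where do the rings meet? At the saddle point, where C10 of molecule A meets C8, O7···H8 is down to 1.96 Å. Where C4 of molecule A passes C5, H4···Cl1 closes to 2.21 Å in the transition state. In the form it leaves C6-C9 of molecule A is 1.49 Å, at the transition state 1.51 Å, in the form it reaches 1.49 Å. The angle C6-C9-C5 of molecule A goes from 121° in the form it leaves to 127° in the transition state and to 121° in the form it reaches. What does this passage cost? Gas-phase electronic energy is meant, measured from the starting form. You find a saddle point 23.9 kcal/mol above the start for molecule A. A single starting conformer stands behind each barrier. Counted from the start, the final form of molecule A is 3.0 kcal/mol higher. That gives a barrier of 20.9 kcal/mol for the way back of molecule A. The potential was built to copy ωB97M-V/def2-TZVPD.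

Now take molecule B, where C18 is the cyano carbon on C13 and H17 sits on C17. Going through the plane brings C13 of molecule B past C17 and C12 past C14. The angle between the two ring planes of molecule B is about 60° in the form it leaves, 1° in the transition structure and about 60° in the form it reaches. Where C13 of molecule B passes C17, the nearest approach is C18···H17 at 2.03 Å. And the cost here? You read a barrier of 12.8 kcal/mol for molecule B. The end minus the start of molecule B is 0.3 kcal/mol, too little to call one the lower. Each molecule has a single located transition state here, and others may exist. How far apart do the pair stand? From molecule B to molecule A the barrier goes up by 11.1 kcal/mol.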